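The propyl member: `CCC[C@H:1]([C:6](C)=[O:2])[SiH:5](C)C>>CCC/[CH:1]=[C:6](/C)[O:2][SiH:5](C)C`

The 4-pyridyl member: `C[C:6](=[O:2])[C@@H:1](c1ccncc1)[SiH:5](C)C>>C/[C:6]([O:2][SiH:5](C)C)=[CH:1]/c1ccncc1`

The two reactions drawn here belong to one class: read from left to right, each is a 1,3-shift of a silyl group from carbon to oxygen.

The single change between the two structures is the group on C1: an unbranched three-carbon chain in the propyl member, and a six-membered ring with one nitrogen in the 4-pyridyl member, bonded to C1 through the ring carbon opposite that nitrogen. The rest of the drawing is common to both. Each reactant is a ketone with a silyl group on the carbon next to the carbonyl. C6 is the carbonyl carbon, bearing a methyl group and the doubly bonded O2. C1 is a stereocentre that carries C6, Si5, one hydrogen and the varied group. Si5 bears one hydrogen and two methyl groups. In each reaction the Si5-O2 bond forms and the Si5-C1 bond breaks. C1-C6 rises to a double bond, and C6-O2 drops to a single bond. The varied group stands directly on C1, an atom that loses its bond to Si5 and gains a second bond to C6. Each product is a silyl enol ether: C1 carries the varied group, one hydrogen and the double bond to C6, C6 holds its methyl group and O2, and O2 is bonded to Si5, which keeps its hydrogen and its two methyl groups.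

No structure is optimised anew in the solvent model: the geometries are the gas-phase ones; which barrier is the lower is said only for gaps over 1.0 kcal/mol; the zero of both barriers is the reactant at its lowest located minimum; the kind of energy and the level stay the same throughout: electronic energy, at B3LYP-D3(BJ)/def2-SVP.

In the gas phase the barrier is 37.0 kcal/mol for the propyl member and 33.8 kcal/mol for the 4-pyridyl member; the 4-pyridyl member's is the lower by 3.2 kcal/mol.

The barriers in a conductor-like polarizable continuum model of acetonitrile are 38.2 kcal/mol for the propyl member and 34.0 kcal/mol for the 4-pyridyl member; the gap is 4.2 kcal/mol, and the lower barrier is the 4-pyridyl member's.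

The barriers move by +1.2 kcal/mol for the propyl member and by +0.2 kcal/mol for the 4-pyridyl member between the gas phase and the conductor-like model of acetonitrile; the gap between the two, counted as the 4-pyridyl member's barrier less the propyl member's, changes from -3.2 kcal/mol to -4.2 kcal/mol, by 1.0 kcal/mol.

With 196 pairs of 185 reactions of this class counted, the sizes of the moves have these medians: 0.8 kcal/mol for a barrier, 0.5 kcal/mol for a gap; for eight of ten gaps the move is 0.9 kcal/mol or less; 127 of the pairs have a gap that is called in the gas phase: in the conductor-like model of acetonitrile the order is kept in 114 of these, turned round in none and too close to call in 13; this pair is among those counted.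

If a further pair of this class is in question, the gap in the gas phase stands for the gap in the conductor-like model of acetonitrile, give or take 0.9 kcal/mol in eight cases of ten; a barrier by itself moves by 0.8 kcal/mol in the median, more than a gap (0.5 kcal/mol) but less than twice as far; how true the continuum model is lies outside these numbers.

Worked on this pair: a move of 1.0 kcal/mol, beyond the 0.9 kcal/mol that eight of ten keep; the 4-pyridyl member has the lower barrier in the gas phase and in the conductor-like model of acetonitrile alike: the order holds.

How often such an estimate holds was counted on some computed cases of the class; for further cases it may hold less often.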